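Look at the two reactants as they are drawn. One is `N[C:5](C[CH2:1][C:2](=O)O)=[O:7]`, the other `N[C:5](C[CH2:1][CH:2]=O)=[O:7]`. Both have a primary amide, whose carbon is C5 and whose oxygen is O7. From C5 runs a chain of two methylene groups, and the one further from the amide is C1. C1 is bonded to the carbonyl carbon C2.

What has to happen between reactant and product? In the hydroxy member the step is `N[C:5](C[CH2:1][C:2](=O)O)=[O:7]>>N[C:5]1([O:7][C:2](=O)O)C[CH2:1]1`. C1-C2 breaks. C2-O7 forms. C1-C5 forms, and a three-membered carbon ring is there in the product, with the amino group and O7 on one ring carbon. C5-O7 drops to a single bond. The four reacting atoms make a ring of four at the transition state.

What is changed? Only the group on C2, hydroxy in one member and hydrogen in the other. C2 is itself an atom that exchanges one bond for another.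

What would you say from the structures alone? A forecaster reasoned that C2 must take up the incoming oxygen while its bond to C1 is being given up. It reasoned that a hydroxy group on C2 would push electron density into the carbonyl group, so that C2 should be less willing to accept O7. It expected an internal contact between the acid group and the amide oxygen to stabilise that reactant as well. The hydrogen member was therefore expected to have the advantage in barrier, by a moderate margin.

Now you need energies, and a convention for them: the level is B3LYP-D3/TZVP in the gas phase and the energies are given in electronic energy, unless something else is named; a barrier is counted from the reactant as the data set optimised it on its own. The energies are the RGD1 data set's own, at B3LYP-D3/TZVP; the set assigned each saddle point to its reaction with a trained classifier and reports no path followed from any of them at a DFT level; bond orders and charges are ours, at B3LYP-D3(BJ)/def2-SVP on the data set's geometries.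

On which member comes out below: the blind forecast that the hydrogen member would have the lower barrier holds: the barrier in electronic energy at B3LYP-D3/TZVP in the gas phase (above the reactant as the data set optimised it on its own) for the hydroxy member, 90.6 kcal/mol, is higher than that for the hydrogen member, 74.8 kcal/mol. For the difference the calculation gives this much: the barrier in electronic energy at B3LYP-D3/TZVP in the gas phase (above the reactant as the data set optimised it on its own) of the hydroxy member lies 15.8 kcal/mol above that of the hydrogen member. On the size of the gap: the blind forecast of 3.0 kcal/mol for the gap by which the hydrogen member would lie below the other, both barriers taken in electronic energy at B3LYP-D3/TZVP in the gas phase (above the reactant as the data set optimised it on its own), came out 12.8 kcal/mol too small.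

Where does each step come out in energy? According to the calculation, the reaction energy in electronic energy at B3LYP-D3/TZVP in the gas phase (between the molecules of the two sides, each as the data set optimised it on its own) for the hydroxy member, 37.2 kcal/mol, is higher than that for the hydrogen member, 29.2 kcal/mol.

Now the two saddle points, bond by bond. One definition is needed: by bond order is meant the Wiberg bond order in the IAO basis, at B3LYP-D3(BJ)/def2-SVP on the data set's geometries. On their position the calculation finds that the transition state is central in both members.

The changed group stands on C2. The bond to ask about next is C2-O7. The calculation finds that the share of its change in bond order that C2-O7 has made at the transition state of the hydrogen member, 68%, is smaller than that at the transition state of the hydroxy member, 74%.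

And the ring-closing bond C1-C5? In the calculation the two members are about the same in the C1-C5 distance and the share of its change in bond order that C1-C5 has made, all at the transition state. Within each member, at the transition state of the hydroxy member, C1-C5 is less advanced than C2-O7, and at the transition state of the hydrogen member, C1-C5 is less advanced than C2-O7.

That leaves the other bond at C2. In the calculated geometries C1-C2 at the transition state of the hydroxy member, 2.17 Å, is shorter than that bond at the transition state of the hydrogen member, 2.26 Å. Does the C1-C2 distance at the transition state go along with the barrier here?

In this pair the lower barrier in electronic energy at B3LYP-D3/TZVP in the gas phase goes with the longer C1-C2 distance at the transition state.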